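`[CH:8]#[N+:3][NH-:4].C/[CH:1]=[CH:7]/C>>C[C@@H:1]1[CH:8]=[N:3][NH:4][C@H:7]1C`

`[CH:8]#[N+:3][NH-:4].COB(OC)/[CH:7]=[CH:1]/C>>COB(OC)[C@@H:7]1[NH:4][N:3]=[CH:8][C@H:1]1C`

One class holds both reactions shown: taken from left to right as drawn, either one is a 1,3-dipolar cycloaddition of a nitrile imine to an alkene.

Both the methyl member and the dimethoxyboryl member start from the same nitrile imine, in which C8 is triple-bonded to N3 and N3 is joined to N4; N3 carries the positive formal charge and N4, with its one hydrogen, the negative one. The second molecule on the left-hand side of each reaction is an alkene with the double bond C1-C7 and a methyl group on C1. On the right-hand side of each reaction stands one molecule without formal charges, a ring of five atoms: C1, C8, N3, N4 and C7. The right-hand side has two bonds that the left-hand side lacks: C8-C1 and N4-C7. C1-C7 drops to a single bond, and C8-N3, triple on the left-hand side, is a double bond on the right-hand side; no bond between two atoms is gone altogether. The members differ in one group, and it sits on C7: a methyl group in the methyl member, and in the dimethoxyboryl member a boron atom bearing two methoxy groups. On the left-hand side this group stands directly on an alkene carbon whose bonds change. On the right-hand side it stands on that same atom, now the ring carbon bonded to N4 and C1.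

Either member's reaction energy is a difference between the separate, relaxed molecules of the two sides: right-hand side less left-hand side; a difference of 1.0 kcal/mol or less is too close to call; above that, the lower reaction energy is the more negative or less positive one; the structures of reactants and products were optimised once, in the gas phase, and both media use them; the four reaction energies are electronic energies, computed at B3LYP-D3(BJ)/def2-SVP.

For the reaction energy in the gas phase the calculation returns -62.3 kcal/mol for the methyl member and -57.3 kcal/mol for the dimethoxyboryl member; the difference comes to 5.0 kcal/mol, and the lower value belongs to the methyl member.

In a conductor-like polarizable continuum model of toluene the reaction energy of the methyl member is -61.8 kcal/mol and that of the dimethoxyboryl member -56.6 kcal/mol; the difference comes to 5.2 kcal/mol, and the lower value belongs to the methyl member.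

Run the dimethoxyboryl member's reaction forwards and the methyl member's backwards, on paper: the energy of that exchange is the dimethoxyboryl member's reaction energy less the methyl member's.

Between the gas phase and the conductor-like model of toluene the shifts in reaction energy are +0.5 kcal/mol for the methyl member, +0.7 kcal/mol for the dimethoxyboryl member; that takes the difference from +5.0 kcal/mol to +5.2 kcal/mol: a change of 0.2 kcal/mol.

For this class the count runs over 149 pairs, which draw on 178 reactions: one reaction energy shifts by 0.7 kcal/mol and a pair's difference by 0.4 kcal/mol (median sizes); in eight pairs out of ten the difference changes by 0.6 kcal/mol at most; a lower member can be named in the gas phase in 101 pairs: in the conductor-like model of toluene the same member is lower in 92, the other in none, and the call is too close in 9; that count includes this pair.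

On a further pair from this class, the difference in the gas phase is kept as the estimate in the conductor-like model of toluene, with 0.6 kcal/mol either way covering eight cases out of ten; in 92 of the 101 ranked pairs the lower member stays the same; for a single reaction energy the median shift is 0.7 kcal/mol, above the difference's 0.4 kcal/mol yet under two times that; what is measured is the change of medium, not the error of the continuum model.

For this pair the rule is off by 0.2 kcal/mol, a miss within the 0.6 kcal/mol that covers eight pairs in ten; the ranking is the same both times: the methyl member lies lower in the gas phase and in the conductor-like model of toluene.

How often such an estimate holds was counted on some computed cases of the class; for further cases it may hold less often.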